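The forecaster thought first of a ring closure in which a three-atom unit adds across a double bond. The drawn structures set the frame for that thought: partner A is `CCOC(=O)[C:6]#[N+:9][O-:3]`, which bears O3, C6 and N9, and partner B is `[CH2:4]=[CH:5]SC`, which bears C4 and C5. In the product, `CCOC(=O)[C:6]1=[N:9][O:3][C@H:5](SC)[CH2:4]1`, C6 is joined to C4 and O3 to C5, so a five-membered ring stands where two open molecules stood. The ester group sits on C6, and the methylthio group sits on C5, while C4 is the unsubstituted methylene end of the alkene.

The forecaster reasoned that the ester group should pull electron density out of the three-atom unit and make C6 its most electrophilic site. The methylthio group was expected to push density into the double bond, so that C4 should carry the largest share of the alkene's donor orbital. The forecaster concluded that the strongest interaction would run between C6 and C4. Such a pairing of one partner made poor in electrons with one made rich in electrons should, the forecaster argued, keep the barrier below that of an alkene without such a group. From the same polarity the forecaster inferred that the carbon-carbon contact should be the tighter of the two at the saddle point, and that the oxygen-carbon contact should still be the wider one. The forecaster assumed that much energy would be released on ring closure, and it reasoned that the transition state should therefore come early.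

Geometry comes before energy. In the optimised saddle point the reacting atoms form a ring of five atoms, and that structure has a C6-C4 distance of 2.20 Å at the transition state. On this carbon-carbon contact, the forecast of 2.15 Å for C6-C4 was 0.05 Å too short, which counts as a hit. The other closing contact shows an O3-C5 distance of 2.67 Å. The forecast of 2.50 Å for O3-C5 was 0.17 Å too short. For scale, the finished ring has a C6-C4 distance of 1.51 Å at the product end of the path and an O3-C5 distance of 1.45 Å.

How far have the bonds come at this point? One convention is needed for that question: the bond orders are of Wiberg's kind, in the IAO basis, at B3LYP-D3(BJ)/def2-SVP. In these terms C6-C4 has made 28% of its change in bond order at the transition state, and O3-C5 has made 14% of its change in bond order. For the pair as a whole, the two forming bonds have made 21% of their change in bond order on average. The bonds inside the two partners can be followed in the same terms: the calculation finds a C6-N9 bond order of 2.05, an N9-O3 bond order of 1.46 and a C4-C5 bond order of 1.64. As to where on the path the saddle point lies, the blind forecast that the transition state would be early holds: this is an early transition state. Regarding the course of the path, along the path the bonds change in one stage.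

The orbitals of the separate partners are the next thing to look at. Computed for the two molecules, the gap from the HOMO of partner B to the LUMO of partner A at B3LYP-D3(BJ)/def2-SVP, 4.0 eV, is smaller than the gap from the HOMO of partner A to the LUMO of partner B at B3LYP-D3(BJ)/def2-SVP, 7.7 eV.

The energies remain, and a convention applies to them as well: the level is ωB97M-V/def2-TZVP//B3LYP-D3(BJ)/def2-SVP in the gas phase and the energies are given in electronic energy, unless something else is named; a barrier is counted from the separated molecules. Ring closure comes with a reaction energy of -54.9 kcal/mol in electronic energy between the separate, relaxed molecules of the two sides at ωB97M-V/def2-TZVP//B3LYP-D3(BJ)/def2-SVP in the gas phase. The cost of reaching the saddle point can be split between the two partners and their mutual attraction: the 14.2 kcal/mol of electronic energy to distort partner A, the 2.4 kcal/mol of electronic energy to distort partner B and the electronic interaction energy of -14.0 kcal/mol between them add up to the barrier of 2.6 kcal/mol in electronic energy above the separated molecules at B3LYP-D3(BJ)/def2-SVP in the gas phase. With a different functional on the same geometries the result is a barrier in electronic energy above the separated molecules at ωB97X-D/def2-TZVP//B3LYP-D3(BJ)/def2-SVP in the gas phase that comes to 10.2 kcal/mol. The reference treatment of the text yields a barrier in electronic energy above the separated molecules at ωB97M-V/def2-TZVP//B3LYP-D3(BJ)/def2-SVP in the gas phase that comes to 8.6 kcal/mol. The blind forecast of 9.0 kcal/mol for the barrier in electronic energy above the separated molecules at ωB97M-V/def2-TZVP//B3LYP-D3(BJ)/def2-SVP in the gas phase was 0.4 kcal/mol too high, which counts as a hit.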